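`C[C:7]#[N+:1][CH2-:8].C/[CH:4]=[CH:2]\OC(F)(F)F`

C7 carries a methyl group and is triply bonded to N1, which bears a formal positive charge; C8, on the other side of N1, is a methylene carbon with a formal negative charge. In the alkene, C4 carries a methyl group and C2 a trifluoromethoxy group, and these two groups stand cis across the C4-C2 double bond. The reaction as drawn is `C[C:7]#[N+:1][CH2-:8].C/[CH:4]=[CH:2]\OC(F)(F)F>>C[C:7]1=[N:1][CH2:8][C@H:2](OC(F)(F)F)[C@@H:4]1C`. C7-C4 and C8-C2 form, and C4-C2 drops to a single bond. The product ring has five members and carries a carbon-nitrogen double bond. The step drawn here, read from left to right, is a 1,3-dipolar cycloaddition of a nitrile ylide to an alkene.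

The forecaster pictured the ylide as a high-lying electron-rich dipole that should react fastest with electron-poor alkenes. The forecaster judged the trifluoromethoxy group a weakened donor through oxygen and the alkene somewhat electron-rich. A weaker frontier-orbital match and the cis substitution should therefore put the barrier above that of a bare alkene. The forecaster expected the reaction to release energy, because two new carbon-carbon sigma bonds would replace two pi bonds and the charge-separated dipole would collapse into a neutral ring. Eclipsing of the methyl and trifluoromethoxy groups on neighbouring ring carbons should give some of that energy back.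

How high is the climb, then? The level is ωB97M-V/def2-TZVP//B3LYP-D3(BJ)/def2-SVP in the gas phase, the energies are given in electronic energy and a barrier is counted from the separated molecules, unless something else is named. For this saddle point the calculation gives a barrier of 7.7 kcal/mol at ωB97M-V/def2-TZVP//B3LYP-D3(BJ)/def2-SVP in the gas phase, in electronic energy, above the separated molecules. On the barrier, the blind forecast of 13.0 kcal/mol for the barrier in electronic energy above the separated molecules at ωB97M-V/def2-TZVP//B3LYP-D3(BJ)/def2-SVP in the gas phase lies 5.3 kcal/mol over the calculated value.

The same geometries also serve other levels of theory. The barrier in electronic energy above the separated molecules in the gas phase, always with the saddle point and the minima on both sides as optimised at B3LYP-D3(BJ)/def2-SVP, comes to 4.9 kcal/mol at B3LYP-D3(BJ)/def2-SVP, 10.8 kcal/mol at B3LYP/6-31G(d), 5.9 kcal/mol at PBE0-D3(BJ)/def2-TZVP, 9.2 kcal/mol at ωB97X-D/def2-TZVP and 7.7 kcal/mol at ωB97M-V/def2-TZVP. Taking the geometry's own level as the reference, in electronic energy in the gas phase, the change from B3LYP-D3(BJ)/def2-SVP to B3LYP/6-31G(d)//B3LYP-D3(BJ)/def2-SVP raises the barrier, counted from the separated molecules, by 5.9 kcal/mol. Against the same reference, in electronic energy in the gas phase, the change from B3LYP-D3(BJ)/def2-SVP to ωB97X-D/def2-TZVP//B3LYP-D3(BJ)/def2-SVP raises the barrier, counted from the separated molecules, by 4.3 kcal/mol. Finally, in electronic energy in the gas phase, the change from B3LYP-D3(BJ)/def2-SVP to PBE0-D3(BJ)/def2-TZVP//B3LYP-D3(BJ)/def2-SVP moves the barrier, counted from the separated molecules, by 1.0 kcal/mol: the two values count as about the same.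

What remains is where the step leads. The step has a -75.5 kcal/mol reaction energy at ωB97M-V/def2-TZVP//B3LYP-D3(BJ)/def2-SVP in the gas phase, in electronic energy, between the minima at the two ends of the path. The path also carries a -67.4 kcal/mol reaction energy at B3LYP-D3(BJ)/def2-SVP in the gas phase, in electronic energy, between the minima at the two ends of the path. The two sides show a -78.8 kcal/mol reaction energy at ωB97M-V/def2-TZVP//B3LYP-D3(BJ)/def2-SVP in the gas phase, in electronic energy, between the separate, relaxed molecules of the two sides. The blind forecast of -62.0 kcal/mol for the reaction energy in electronic energy between the separate, relaxed molecules of the two sides at ωB97M-V/def2-TZVP//B3LYP-D3(BJ)/def2-SVP in the gas phase lies 16.8 kcal/mol over the calculated value.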